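Read from the drawn reaction `FC(F)[C:9]#[N+:6][S-:7].FC(F)(F)Oc1cccc([CH:1]=[O:4])c1>>FC(F)[C:9]1=[N:6][S:7][C@H:1](c2cccc(OC(F)(F)F)c2)[O:4]1`, the bonds to be made are C9-O4 and S7-C1. Two further bonds change in the same step: C9-N6 goes from the triple bond of the drawn reactant to the double bond of the drawn product, and O4-C1 drops to a single bond. The molecule `FC(F)[C:9]#[N+:6][S-:7]` brings the chain C9, N6, S7, with a formal positive charge on N6 and a formal negative charge on S7. The aldehyde `[O:4]=[CH:1]c1cccc(OC(F)(F)F)c1` brings C1 and O4, and C1 keeps its hydrogen and its aryl ring throughout. Each new bond joins an atom of one molecule to an atom of the other: C9 takes up O4, and C1 takes up S7. The product `FC(F)[C:9]1=[N:6][S:7][C@H:1](c2cccc(OC(F)(F)F)c2)[O:4]1` holds a five-membered ring of two carbons, one nitrogen, one sulfur and one oxygen. Its ring runs C9, N6, S7, C1, O4 and back to C9, and neither N6 nor S7 carries a formal charge there.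

All four members of the series share these changes and the same aldehyde. They differ in the group on C9: the difluoromethyl member starts from `FC(F)[C:9]#[N+:6][S-:7]`, the cyanomethyl member from `N#CC[C:9]#[N+:6][S-:7]`, the trifluoromethyl member from `FC(F)(F)[C:9]#[N+:6][S-:7]` and the methyl member from `C[C:9]#[N+:6][S-:7]`. That group is bonded directly to C9, one of the two atoms of the new C9-O4 bond. Between the group and S7 stand C9 and N6, and the group stays outside the ring of the product. As drawn, the members fall into three sets by what the carbon attached to C9 carries. Fluorine stands there in two members, with two fluorines and one hydrogen in the difluoromethyl member and three fluorines in the trifluoromethyl member. The cyanomethyl member has a cyano group and two hydrogens at that carbon, and the methyl member has three hydrogens.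

Three questions are open. How high is the barrier in each member? Which other quantity changes from member to member along with it? And at the saddle point, does the difference between members show in C9-O4, right beside the group, or in S7-C1, across N6?

Energies are given in electronic energy at ωB97M-V/def2-TZVP//B3LYP-D3(BJ)/def2-SVP in the gas phase, unless something else is named, and a barrier is counted from the complex of the two partners. Over the four groups on C9, in rising order of the barrier in electronic energy above the complex of the two partners at ωB97M-V/def2-TZVP//B3LYP-D3(BJ)/def2-SVP in the gas phase: the trifluoromethyl member, 10.8 kcal/mol; the cyanomethyl member, 11.9 kcal/mol, and the difluoromethyl member, 12.2 kcal/mol, and the methyl member, 12.3 kcal/mol, about the same. The four values cover a range of 1.5 kcal/mol between the lowest and the highest value of the barrier in electronic energy above the complex of the two partners at ωB97M-V/def2-TZVP//B3LYP-D3(BJ)/def2-SVP in the gas phase in the series.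

What does the reaction energy do from member to member? Over the same four members, in rising order of the reaction energy in electronic energy between the minima at the two ends of the path at ωB97M-V/def2-TZVP//B3LYP-D3(BJ)/def2-SVP in the gas phase: the trifluoromethyl member, -36.9 kcal/mol; the difluoromethyl member, -32.9 kcal/mol, and the cyanomethyl member, -32.3 kcal/mol, about the same; the methyl member, -28.3 kcal/mol.

The next quantity lies at the saddle point itself. Bond orders are Wiberg bond orders in the IAO basis, at B3LYP-D3(BJ)/def2-SVP. Where on the path does that saddle point stand? The transition state is early in all four members.

How long is the forming S7-C1 bond there? Across the series, in rising order of the length of S7-C1 at the transition state: the methyl member, 2.54 Å; the cyanomethyl member, 2.61 Å; the difluoromethyl member, 2.68 Å; the trifluoromethyl member, 2.74 Å. And the forming C9-O4 bond, the one beside the group? The optimised structures have C9-O4 at 1.90 Å at the transition state of the difluoromethyl member and C9-O4 at 1.90 Å at the transition state of the trifluoromethyl member. The other two members have C9-O4 at 1.92 Å at the transition state of the cyanomethyl member and C9-O4 at 1.92 Å at the transition state of the methyl member.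

How far has each new bond come in terms of bond order? C9-O4 stands at 34% of its change in bond order at the transition state of the difluoromethyl member, and S7-C1 stands at 34% of its change in bond order. At the transition state of the difluoromethyl member, S7-C1 and C9-O4 are about equally far along. The cyanomethyl member comes next. C9-O4 stands at 32% of its change in bond order at the transition state of the cyanomethyl member, and S7-C1 stands at 36% of its change in bond order. The trifluoromethyl member has its own pair of values. C9-O4 stands at 32% of its change in bond order at the transition state of the trifluoromethyl member, and S7-C1 stands at 30% of its change in bond order. At the transition state of the trifluoromethyl member, C9-O4 and S7-C1 are about equally far along. The methyl member remains. C9-O4 stands at 33% of its change in bond order at the transition state of the methyl member, and S7-C1 stands at 39% of its change in bond order.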